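Which bonds have to be made and broken here, by their atom labels? Read them off the reaction: `C[C:1]([CH3:4])=[C:3](C)[N-:10][N+:9]#[C:7]c1cccc(Cl)c1>>C[C:1](=[CH2:4])/[C:3](C)=[N:10]\[N:9]=[CH:7]\c1cccc(Cl)c1`. The step drawn here, read from left to right, is a [1,6] shift of hydrogen from a methyl group, cis to the dipole on the far carbon of the vinyl group, to the nitrile carbon of an N-vinyl nitrile imine, giving an azine. This shift is one of two rival steps of this nitrile imine, and this calculation does not show it to beat the other, ring closure to a 4H-pyrazole. H4-C7 forms and H4-C4 breaks. Where does H4 start? On C4, the carbon of one of the two methyl groups on C1. C1 is double-bonded to C3, which carries a methyl group of its own and N10. What sits at the far end? N10 bears the negative formal charge, N9 the positive one, and N9 is triple-bonded to C7. C7 carries a phenyl ring with chlorine at the meta position, and in the reactant it holds no hydrogen. Now walk the chain: C4, C1, C3, N10, N9, C7, six atoms, with H4 passing from the one end to the other. What does the product look like? C4-C1 rises to a double bond, which leaves C4 a methylene end. C1-C3 drops to a single bond. C3-N10 rises to a double bond. N9 and C7 are joined by a double bond, and C7 holds the former H4 and the chlorophenyl ring. Neither nitrogen bears a formal charge in the product. A barrier is counted from the reactant at its lowest located minimum; the level is B3LYP-D3(BJ)/def2-SVP throughout, and the kind of energy is electronic; the geometries are those optimised in the gas phase, and a solvent model enters by single-point energies on them. This step's barrier is 22.9 kcal/mol in the gas phase and 22.7 kcal/mol in a conductor-like polarizable continuum model of toluene, and the shift is -0.2 kcal/mol. With 99 steps of this class counted, the barrier shifts by a median of -0.3 kcal/mol, in eight of ten steps by -0.5 kcal/mol to -0.1 kcal/mol; this step belongs to those counted and lies within that span. For a further step that belongs to this class, the barrier in the gas phase less 0.3 kcal/mol serves as the estimate of the one in the conductor-like model of toluene; that estimate has a margin of 0.2 kcal/mol, the farthest that the span runs from its median; what the margin covers is the shift's spread among the counted steps, not a model's error; at 0.2 kcal/mol the margin is over half of the median's 0.3 kcal/mol: the rule says which way the barrier shifts rather than how far. This step's barrier by the rule is 22.9 kcal/mol less 0.3 kcal/mol, which is 22.6 kcal/mol, and the calculation in the conductor-like model of toluene has 22.7 kcal/mol, and that leaves 0.1 kcal/mol, inside the margin; had nothing been taken off, 0.2 kcal/mol would lie between the two.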